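What does it cost to open the four-membered sulfur ring of `C[C@@H]1SC=C1C1OCCO1`? The step as drawn is `C[C@@H:8]1[S:5][CH:1]=[C:7]1C1OCCO1>>C/[CH:8]=[C:7](\C1OCCO1)[CH:1]=[S:5]`. As drawn, from left to right, this step is a four-electron ring opening of a 2H-thiete.

Start with the structure. S5 is bonded to C1 and to C8, C1 is double-bonded to C7, and C7 is singly bonded to C8, which completes the ring. A methyl group stands on C8, and the dioxolane ring stands on C7. As drawn, S5-C8 breaks. On the product side S5-C1 rises to a double bond, C7-C8 rises to a double bond, and C1-C7 drops to a single bond. Three questions are open at this point. What length does the breaking bond reach at the saddle point? Do the changes around the ring run as a single event, or does the path pass through separate stages? And which of the two atoms that part takes up electron density as they separate?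

The bond orders are of Wiberg's kind, in the IAO basis and the charges are IAO charges, at B3LYP-D3(BJ)/def2-SVP. Along the breaking bond, the path runs from an S5-C8 distance of 1.89 Å at the reactant end of the path to an S5-C8 distance of 2.48 Å at the transition state. The same saddle structure carries a bond order of 0.57 for S5-C8, and S5-C8 has made 48% of its change in bond order. Around the ring the calculation shows a bond order of 1.38 for S5-C1, a bond order of 1.27 for C7-C8 and a bond order of 1.54 for C1-C7. The transition state is central, and along the path the bonds change in one stage.

Now the two atoms that part. The calculation begins with S5 with a charge of 0.09 e at the reactant end of the path and C8 with a charge of -0.13 e. Next come S5 with a charge of -0.09 e at the transition state and C8 with a charge of 0.00 e.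

That leaves the energy of the opening. For the energies, the level is ωB97X-D/def2-SVP//B3LYP-D3(BJ)/def2-SVP in the gas phase, the energies are given in electronic energy with zero-point energy and a barrier is counted from the reactant at its lowest located minimum, unless something else is named. How high is the climb? In the calculation, keeping the structures of the saddle point and of the minima on both sides as B3LYP-D3(BJ)/def2-SVP gave them, the barrier in electronic energy with zero-point energy above the reactant at its lowest located minimum in the gas phase is 20.2 kcal/mol at B3LYP-D3(BJ)/def2-SVP, 20.0 kcal/mol at B3LYP/6-31G(d), 25.7 kcal/mol at M06-2X/6-31G(d), 24.7 kcal/mol at PBE0-D3(BJ)/def2-TZVP and 25.8 kcal/mol at ωB97X-D/def2-SVP. Does a surrounding medium move it? In a further calculation, the barrier, counted from the reactant at its lowest located minimum, falls by 1.6 kcal/mol on the way from the gas phase into the SMD (solvation model based on density) continuum model of acetonitrile, at B3LYP-D3(BJ)/def2-SVP, in electronic energy. And where does the step end? The step closes with a -2.8 kcal/mol reaction energy at ωB97X-D/def2-SVP//B3LYP-D3(BJ)/def2-SVP in the gas phase, in electronic energy with zero-point energy, between the reactant and the product, each at its lowest located minimum.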